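Which bonds change when this open-chain diazo compound closes up, and what can be said of its barrier?

Start with the groups at the reacting atoms in `C[C:4](/[CH:1]=[N:3]/c1ccc([N+](=O)[O-])cc1)=[N+:9]=[N-:6]>>C[c:4]1[cH:1][n:3](-c2ccc([N+](=O)[O-])cc2)[n:6][n:9]1`: a methyl group sits on C4, a hydrogen on C1, and a para-nitrophenyl group on N3, while N6 is a bare terminal nitrogen. As drawn, from left to right, this step is a ring closure of an alpha-diazoimine to a 1,2,3-triazole.

The reactant holds a chain of five atoms, running N3, C1, C4, N9, N6. C1 is double-bonded to N3, the imine nitrogen, and singly bonded to C4. C4 is double-bonded to N9, the inner diazo nitrogen with its formal positive charge, and N9 is double-bonded to N6, the outer diazo nitrogen with its formal negative charge. The two ends of that chain are N3 and N6. The new bond N3-N6 forms between them. As drawn, C1-C4 rises to a double bond, and N3-C1 and C4-N9 each drop to a single bond. The product is a five-membered ring with three adjacent nitrogens, N3, N6 and N9, beside two carbons, C1 and C4. N3 now has three single bonds, to C1, to N6 and to the aryl carbon. The formal charges of the diazo group are gone from the product.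

Every structure stays as optimised in the gas phase; a solvent model changes the energy alone; the barriers told here are electronic energies, all at B3LYP-D3(BJ)/def2-SVP; as its zero a barrier has the minimum at the reactant end of the path. This step has a barrier of 6.9 kcal/mol in the gas phase and one of 7.8 kcal/mol in a conductor-like polarizable continuum model of acetonitrile, and the shift is +0.9 kcal/mol. Looking at all 39 counted steps of this class, a median shift of +0.8 kcal/mol is found, and a span of +0.7 kcal/mol to +1.0 kcal/mol for eight of ten; this step is one of the counted; it lies within that span. Turning to a further step of this class, the estimate of the barrier in the conductor-like model of acetonitrile is the value in the gas phase plus 0.8 kcal/mol; the margin that goes with the estimate is 0.2 kcal/mol (so far does the span reach from its median); what the margin covers is the shift's spread among the counted steps, not a model's error. Worked through for this step, 6.9 kcal/mol plus 0.8 kcal/mol equals 7.7 kcal/mol; computed in the conductor-like model of acetonitrile, the barrier is 7.8 kcal/mol, a distance of 0.1 kcal/mol, inside the margin; with nothing added the gap would be 0.9 kcal/mol.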